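Take the drawing the forecaster had in front of it: `C[SiH:1](C)[O:4]/[CH:8]=[CH:9]\[C:5](C1CCC1)=[O:3]>>C[SiH:1](C)[O:3]/[C:5](C1CCC1)=[CH:9]\[CH:8]=[O:4]`. The forecaster thought straight away that both oxygens could reach the silicon across the three-carbon bridge.

What are you looking at? As drawn, from left to right, this step is a 1,5-shift of a silyl group between the two oxygens of a silyl enol ether of a 1,3-dicarbonyl compound.

Follow the atoms yourself. On the left, Si1 carries two methyl groups and a hydrogen and is bonded to O4, and O3 is the carbonyl oxygen on C5, the carbon that bears the cyclobutyl ring. On the right, Si1 is bonded to O3, and O4 is the carbonyl oxygen on C8. So O3-Si1 forms and O4-Si1 breaks. Along the chain, C5-C9 rises to a double bond and C8-O4 rises to a double bond, while O3-C5 drops to a single bond and C9-C8 drops to a single bond.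

How hard should that be, and what should the saddle point look like? The forecaster pictured silicon briefly surrounded by five groups with the incoming and departing oxygens on opposite sides. It reasoned that silicon would accept that expanded coordination readily. The forecaster argued that the two methyl groups and the hydrogen were small enough to leave the approach open. The forecaster then inferred a figure for the barrier from those points. The forecaster reasoned that a roughly thermoneutral step through a symmetric-looking cyclic arrangement should have a central transition state. Both silicon-oxygen bonds were expected to be of similar length and stretched beyond a normal single bond. The forecaster expected O4-Si1 to be marginally shorter than O3-Si1 since the departing side should still be held more tightly at the saddle point.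

Now the calculation. What does the path look like? The path has a single stage. The transition state on it has a single imaginary frequency of 135i cm-1.

Start with the bond that must let go, which begins from an O4-Si1 distance of 1.72 Å at the reactant end of the path. The optimised structure then has an O4-Si1 distance of 1.93 Å at the transition state. The forecast of 1.97 Å for O4-Si1 was 0.04 Å too long, which counts as a hit.

And the bond being made? The computed structure has an O3-Si1 distance of 1.94 Å. The forecast of 2.05 Å for O3-Si1 was 0.11 Å too long, which counts as a hit. O3-Si1 at the transition state, 1.94 Å, and O4-Si1, 1.93 Å, are about the same. The path ends with an O3-Si1 distance of 1.71 Å at the product end of the path.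

How far have the bonds come? The charges are IAO charges and the bond orders are of Wiberg's kind, in the IAO basis, at B3LYP-D3(BJ)/def2-SVP. You find an O3-Si1 bond order of 0.46 at the transition state and an O4-Si1 bond order of 0.45. In the chain, the calculation has a C5-C9 bond order of 1.31 and a C8-O4 bond order of 1.42, next to an O3-C5 bond order of 1.43 and a C9-C8 bond order of 1.41. O3-Si1 has covered 61% of the way to its product bond order, and O4-Si1 has covered 37% of the way to its product bond order. On average the two forming and breaking bonds stand at 49% of their change in bond order. The calculation also assigns a synchronicity of 0.76 at the transition state. The blind forecast that the transition state would be central holds: the transition state is central.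

What about the charges? The oxygen that is letting go of silicon carries -0.52 e on O4 at the reactant end of the path and -0.46 e on O4 at the transition state. Its partner has -0.45 e on O3 at the reactant end of the path and -0.45 e on O3 at the transition state. Silicon itself shows 1.15 e on Si1 at the reactant end of the path and 1.13 e on Si1 at the transition state.

Now for the energies. Unless something else is named, an energy here is an electronic energy at ωB97X-D/def2-SVP on geometries from B3LYP-D3(BJ)/def2-SVP in the gas phase, and a barrier is counted from the reactant at its lowest located minimum. Between the two ends of the step you have a -1.8 kcal/mol reaction energy in electronic energy between the separate, relaxed molecules of the two sides at ωB97X-D/def2-SVP//B3LYP-D3(BJ)/def2-SVP in the gas phase.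

What does a continuum around the molecule do? Going from the gas phase to a conductor-like polarizable continuum model of acetonitrile at B3LYP-D3(BJ)/def2-SVP, in electronic energy, moves the barrier, counted from the reactant at its lowest located minimum, by 0.7 kcal/mol, which counts as about the same. Likewise, going from the gas phase to a conductor-like polarizable continuum model of toluene at B3LYP-D3(BJ)/def2-SVP, in electronic energy, moves the barrier, counted from the reactant at its lowest located minimum, by 0.4 kcal/mol, which counts as about the same.

And how high is the climb itself? Keeping the structures of the saddle point and of the minima on both sides as B3LYP-D3(BJ)/def2-SVP gave them, the barrier in electronic energy above the reactant at its lowest located minimum in the gas phase is 7.7 kcal/mol at B3LYP-D3(BJ)/def2-SVP, 7.3 kcal/mol at B3LYP/6-31G(d), 8.5 kcal/mol at B3LYP-D3(BJ)/def2-TZVP, 6.7 kcal/mol at PBE0-D3(BJ)/def2-TZVP and 8.2 kcal/mol at ωB97X-D/def2-SVP. The blind forecast of 19.0 kcal/mol for the barrier in electronic energy above the reactant at its lowest located minimum at ωB97X-D/def2-SVP//B3LYP-D3(BJ)/def2-SVP in the gas phase was 10.8 kcal/mol too high.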